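`N[C:5](=[O:7])/[C:1](O)=[CH:8]/O`

Start with the ring of four atoms at the saddle point, C5, C1, C8 and O7, in which the bonds of this reaction change: `N[C:5](=[O:7])/[C:1](O)=[CH:8]/O>>N[C:5]1=[C:1](O)[C@@H:8](O)[O:7]1`. The class of this step gathers steps that start from one molecule, drawn from a public data set and recomputed at one level, in each of which, as here, a carbon-oxygen bond forms, a carbon-carbon single bond becomes a double bond, a carbon-carbon double bond becomes a single bond and a carbon-oxygen double bond becomes a single bond. The class takes in which changing bonds share an atom and leaves out all else in a structure; in size the members go up to 8 non-hydrogen atoms.

What is the reactant? It is an open chain of three carbons. C5 is an amide carbon: it carries an amino group and a double bond to O7, and a single bond joins it to C1. C1 carries a hydroxyl group and a double bond to C8. C8 carries a second hydroxyl group and one hydrogen. Where are the two ends of the new connection? O7 stands at one end of the chain and C8 at the other, with C5 and C1 between them.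

Which bonds change? C8-O7 forms. C1-C8 drops to a single bond. C5-C1 rises to a double bond. C5-O7 drops to a single bond.

What do you find in the product? It holds a four-membered ring with O7 as its one oxygen, and the double bond of that ring lies between C5 and C1, with the amino group on C5 and a hydroxyl group on C1. C8 now bears O7, C1, a hydroxyl group and a hydrogen, four different neighbours, and is a stereocentre as drawn.

One level throughout, B3LYP-D3(BJ)/def2-SVP, gas phase, geometries and harmonic frequencies included; in this class one molecule passes through the saddle point; each barrier is taken from the minimum at the reactant end of the path. The energy that vibrations keep at absolute zero, the zero-point energy, differs between starting point and saddle point: that difference is added to the electronic barrier. This step's barrier goes from 56.4 kcal/mol in electronic energy to 55.8 kcal/mol with zero-point energy: by -0.6 kcal/mol. The class is counted over 108 steps: their median correction is -0.9 kcal/mol, and four in five of them fall between -1.6 kcal/mol and -0.3 kcal/mol; the step told here lies inside that range. With only the electronic barrier of a further step in hand: take off 0.9 kcal/mol, keep 0.7 kcal/mol as margin; at least four of five counted steps lay inside. On this step the rule predicts 55.5 kcal/mol, the calculation finds 55.8 kcal/mol, 0.3 kcal/mol away, inside the margin.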